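Look first at the reaction as drawn: `C[N-:3][N+:4]#[C:6]c1ccccc1.C[C:1]#[C:5]CO>>C[n:3]1[n:4][c:6](-c2ccccc2)[c:1](C)[c:5]1CO`. The nitrile imine carries a methyl group on N3 and a phenyl group on C6. The alkyne carries a methyl group on C1 and a hydroxymethyl group on C5. Two bonds form, C6-C1 and N3-C5, and a pyrazole ring closes.

Now take the second alkyne, `C[C:1]#[C:5]SC`. What differs? A methylthio group stands on C5 in place of the hydroxymethyl group. That puts the change directly on an atom that gains a bond, the new N3-C5 bond. Everything else stays as it was.

What would the structures alone suggest? The forecaster reasoned that the hydroxymethyl group would act as a plain alkyl group and leave the triple bond nearly symmetric. It reasoned that the sulfur lone pair would conjugate with the triple bond and polarize it. In the forecaster's view C1 would become the nucleophilic end, and C5 would take on cationic character with help from sulfur. The forecaster argued that C6 would be the electrophilic end of the dipole and N3 the nucleophilic end, so the two polarities should pair up well. The forecaster expected the methylthio member to have the lower barrier, and it guessed a size for the gap.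

Energies are given in electronic energy at ωB97M-V/def2-TZVP//B3LYP-D3(BJ)/def2-SVP in the gas phase and a barrier is counted from the complex of the two partners, unless something else is named. First the order of the two members: the blind forecast that the methylthio member would have the lower barrier holds: the barrier in electronic energy above the complex of the two partners at ωB97M-V/def2-TZVP//B3LYP-D3(BJ)/def2-SVP in the gas phase for the methylthio member, 10.9 kcal/mol, is lower than that for the hydroxymethyl member, 16.0 kcal/mol. The blind forecast of 2.5 kcal/mol for the gap by which the methylthio member would lie below the other, both barriers taken in electronic energy above the complex of the two partners at ωB97M-V/def2-TZVP//B3LYP-D3(BJ)/def2-SVP in the gas phase, came out 2.6 kcal/mol too small.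

How does the difference read from one member to the other? The barrier in electronic energy above the complex of the two partners at ωB97M-V/def2-TZVP//B3LYP-D3(BJ)/def2-SVP in the gas phase of the methylthio member lies 5.1 kcal/mol below that of the hydroxymethyl member.

Now open the two transition states. You ask about N3-C5, the bond at the changed atom, and then about C6-C1. By bond order is meant the Wiberg bond order in the IAO basis, at B3LYP-D3(BJ)/def2-SVP. How far has each bond come? At the transition state of the hydroxymethyl member, C6-C1 and N3-C5 are about equally far along, and C6-C1 and N3-C5 are about equally far along at the transition state of the methylthio member. And if you set the two members side by side? The two members are about the same in the C6-C1 distance, the N3-C5 distance, the share of its change in bond order that C6-C1 has made and the share of its change in bond order that N3-C5 has made, all at the transition state. Where on the path does this point sit? The transition state is early in both members.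

Where does the step end? The reaction energy in electronic energy between the minima at the two ends of the path at ωB97M-V/def2-TZVP//B3LYP-D3(BJ)/def2-SVP in the gas phase for the methylthio member, -108.2 kcal/mol, is lower than that for the hydroxymethyl member, -101.3 kcal/mol.

One more pair of barriers remains for you to compare. The hydroxymethyl member has a barrier of 15.3 kcal/mol in electronic energy above the complex of the two partners at B3LYP-D3(BJ)/def2-SVP in the gas phase for the hydroxymethyl member. The methylthio member has a barrier of 9.1 kcal/mol in electronic energy above the complex of the two partners at B3LYP-D3(BJ)/def2-SVP in the gas phase for the methylthio member.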